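What barrier does the step `C[CH2:5][CH:9](C[C:4](O)=[O:8])[OH:3]>>C[CH2:5][C:4](O)(C[CH:9]=[O:3])[OH:8]` have, and what margin do I keep on a further step of its kind?

Start with the drawing. The reactant is a hydroxy carboxylic acid. C4 is the acid carbon, with its double bond to O8 and a hydroxyl group. C9 is an alcohol carbon: it bears the oxygen O3 with its hydrogen H3, one hydrogen of its own, and an ethyl group attached through C5. A methylene group links C9 to C4.

A carbon-carbon bond forms, a hydrogen-oxygen bond forms, a carbon-carbon bond breaks, a hydrogen-oxygen bond breaks, a carbon-oxygen single bond becomes a double bond and a carbon-oxygen double bond becomes a single bond: this pattern the step shares with the other members of its class, steps that start from one molecule, all from two public data sets, all recomputed at one level. Membership goes by the changing bonds and by which of them share an atom, not by what else the molecule bears; the largest member has 10 non-hydrogen atoms.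

Now the bonds, one pair at a time. At the ethyl group, C5-C9 breaks and C4-C5 forms. At the hydrogen, O3-H3 breaks and O8-H3 forms, which hands H3 from the alcohol oxygen to the carbonyl oxygen of the acid. C9-O3 rises to a double bond, and C4-O8 drops to a single bond. At the saddle point, C4, C5, C9, O3, H3 and O8 form a ring of six atoms. The product is new at both ends of the methylene link: C9 is now an aldehyde carbon, and C4 bears the ethyl group and two hydroxyl groups.

Measured from the minimum at the reactant end of the path, the two barriers share one level, B3LYP-D3(BJ)/def2-SVP in the gas phase, which also gave geometries and harmonic frequencies; in this class one molecule passes through the saddle point. The zero-point energy is the vibrational energy left at absolute zero; the saddle point's share less the starting point's is added to the electronic barrier. A correction of -3.9 kcal/mol leads from this step's barrier of 76.5 kcal/mol in electronic energy to 72.6 kcal/mol with zero-point energy. Among 162 steps of this class the correction runs from -4.6 kcal/mol to -2.2 kcal/mol in four cases of five, with -3.3 kcal/mol as its median; the step told here lies inside that range. Taking 3.3 kcal/mol off the electronic barrier of each of these steps gave the one with zero-point energy to within 1.3 kcal/mol in at least four cases in five: the margin to keep. On this step the rule predicts 73.2 kcal/mol, the calculation finds 72.6 kcal/mol, 0.6 kcal/mol away, inside the margin.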